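Study note on one radical step, as drawn: `[cH:4]1[c:1](OS(=O)(=O)N)ccc(-c2cn(-c3cc(Br)cc(c3)Br)nn2)[cH:8]1.F[C:3](F)F>>C1(c2nnn(c2)-c2cc(cc(Br)c2)Br)=CC=[C:1](OS(=O)(=O)N)[C@H:4]([C:3](F)(F)F)[CH:8]1`.

On seeing the structures the forecaster thought of a strongly pyramidal electrophilic radical attacking a ring carbon.

The step is an addition of a small carbon radical to a carbon of a six-membered aromatic ring.

The substrate has a six-membered ring with an oxygen on C1. That oxygen carries a sulfonyl group with an amino group on the sulfur. The same ring bears a triazole ring, which in turn bears a dibromophenyl ring. C4 is a ring carbon bonded to C1 and C8, and C3 is the radical carbon of the trifluoromethyl radical. C4-C3 forms and no bond breaks. In the product C4 bears the trifluoromethyl group and a hydrogen, and C1-C4 and C4-C8 are both drawn as single bonds.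

The forecaster reasoned that the strong new bond should make the step clearly exothermic. It reasoned that an early transition state should follow. The forecaster assumed that this radical would add to simple arenes with ease. It judged the ring somewhat electron-poor overall, which should slightly disfavour attack by an electrophilic radical. The oxygen on C1 should partly offset this at C4, although the sulfonyl group was expected to reduce that donation. The forecaster thought that attractive dispersion and polar interaction would help as the partners approached in the gas phase. The forecaster concluded that the barrier would stay positive and that C4-C3 should remain long at the saddle point, far from its final length.

On the energies, barriers count from the separate molecules, in gas-phase electronic energy. Behind both geometries and energies stands the neural network potential OrbMol v2.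

The step comes with a 3.2 kcal/mol barrier. The blind forecast of 3.2 kcal/mol for the barrier was right to the printed digit. The path started from one initial conformer.

The energy balance of the step is a reaction energy that comes to -23.2 kcal/mol between the separate, relaxed molecules of both sides.

Now the geometry. Around C4 the computed ring has C1-C4 at 1.38 Å at the path's start and C4-C8 at 1.39 Å at the path's reactant end. The same two bonds then show a C1-C4 length of 1.41 Å at the saddle point and C4-C8 at 1.41 Å in the transition state. The third picture has C1-C4 measuring 1.49 Å at the end of the path and C4-C8 at 1.50 Å at the product end.

As for the new bond, the computation shows a C4-C3 distance of 1.54 Å at the product end and C4-C3 at 2.19 Å in the transition structure. The guess of 2.32 Å for C4-C3 proved 0.13 Å too long. The potential imitates ωB97M-V with def2-TZVPD. To agree with DFT on similar steps, the energy of the separated reactants was raised by four tenths of a kcal/mol.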